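Which bonds are made and broken in the step `C/[N:3]=[C:9](\C(F)(F)F)[O:2][c:6]1ccccc1>>C[N:3]([C:9](C(F)(F)F)=[O:2])[c:6]1ccccc1`, and what sits at the reacting atoms on each side?

The step drawn here, read from left to right, is a Chapman rearrangement.

The bond to be made is C6-N3, and the bond to be broken is C6-O2. The atom C6 passes from O2 to N3, within one molecule. The molecule on the left is an aryl imidate. There N3 carries a methyl group and is joined to C9 by a double bond. C9 bears a trifluoromethyl group and is singly bonded to O2. O2 links C9 to C6, a carbon of the phenyl ring, and C6 has two ring neighbours besides. The molecule on the right is an amide. C9-N3 drops to a single bond, and O2-C9 rises to a double bond. N3 now holds three single bonds: to the methyl carbon, to C9 and to the ring carbon C6. O2 is the carbonyl oxygen, bonded to C9 alone. C9 has three partners on this side: O2, N3 and the carbon of the trifluoromethyl group. Neither molecule carries a formal charge.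

One set of geometries, optimised at B3LYP-D3(BJ)/def2-SVP, serves both levels; a reaction energy is the difference between the reactant and the product, each at its lowest located minimum; the energies are electronic, in the gas phase. For this step the calculation gives a reaction energy of -21.7 kcal/mol at B3LYP-D3(BJ)/def2-SVP and of -21.1 kcal/mol at B3LYP-D3(BJ)/def2-TZVP; that is a shift of +0.6 kcal/mol. In this class, with 151 steps counted, the median shift is +1.0 kcal/mol and eight of ten fall between +0.2 kcal/mol and +1.6 kcal/mol; this step is among those counted and lies inside that span. For a further step in this class, the reaction energy at B3LYP-D3(BJ)/def2-TZVP is estimated as the one at B3LYP-D3(BJ)/def2-SVP plus 1.0 kcal/mol, allowing 0.8 kcal/mol, that span's farthest reach from its median; such a margin covers the move from one level to the other and says nothing of the error left at the second. This step by the rule: -21.7 kcal/mol plus 1.0 kcal/mol comes to -20.7 kcal/mol; the calculation at B3LYP-D3(BJ)/def2-TZVP has -21.1 kcal/mol, a gap of 0.4 kcal/mol, inside the margin.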